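How high is the barrier of this step? The reaction as drawn: `[CH:5](=[CH2:9])CN(C(c1c(-c2ccccc2)noc1C)=O)c1ccc(C)c([c:8]1)S(=O)(N(CC)CC)=O>>S(=O)(=O)(N(CC)CC)c1c(ccc2N(C(c3c(-c4ccccc4)noc3C)=O)C[CH:5][CH2:9][c:8]21)C`. What happens here is an attack of an aryl radical on an allyl group that makes a six-membered ring.

Left side, atom by atom. C8 is the ring carbon with the open valence, flanked by the carbon carrying the amide nitrogen and the carbon carrying the diethylsulfonamide group. That nitrogen also holds the allyl group, whose double bond is C5-C9, with C9 as the terminal methylene. The acyl group on the same nitrogen bears an isoxazole ring with methyl and phenyl substituents.

Right side. One bond forms, C9-C8, and nothing is drawn as breaking. C9-C5 drops to a single bond, and the open valence sits on C5 in the product.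

Two questions for the transition state: how far apart are C9 and C8 there, and how much has the double bond stretched? For comparison, the double bond shows C9-C5 of length 1.32 Å at the start of the path. The forming bond shows C9-C8 at 2.36 Å in the transition state, alongside C9-C5 at 1.34 Å in the transition state. The closed ring has a C9-C8 distance of 1.52 Å at the path's end, alongside C9-C5 at 1.49 Å at the product end.

Now the energies. For these, the measure is gas-phase free energy (Grimme's treatment of low modes, 1 atm and 298 K), from the starting minimum. OrbMol v2 (a neural network potential) yielded the structures and energies.

Back to my opening question: in the calculation, this step has a 2.3 kcal/mol barrier. And the energy balance of the ring closure? The computation returns a reaction energy of -34.8 kcal/mol, from start to end of the path. The path was traced from one initial conformer. The potential mimics ωB97M-V/def2-TZVPD.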